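Let us begin with what the forecaster could see, and what it could not. It had the structures of both sides, the list of bonds that change, the level and the medium. What was missing? Every number of the calculation. So you start where it started, with the step as drawn: `C=C/[CH:4]=[C:7](c1ccc(Br)cc1)\[CH:9]=[CH:8]/[CH3:6]>>C=C[CH2:4]/[C:7](c1ccc(Br)cc1)=[CH:9]\[CH:8]=[CH2:6]`

As drawn, from left to right, this step is a [1,5]-sigmatropic hydrogen shift.

Read the left side forward. H6 sits on the end carbon C6. C6 is joined to C8, C8 is doubly bonded to C9, C9 is singly bonded to C7, and C7 is doubly bonded to C4. C4 also carries a vinyl group, and C7 carries a bromophenyl ring. On the right side the former H6 sits on C4. The H6-C6 bond breaks and the H6-C4 bond forms. C6-C8 and C9-C7 rise to double bonds, while C8-C9 and C7-C4 drop to single bonds.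

What did the forecaster make of this? The forecaster reasoned that the aryl ring and the outer vinyl group would share one conjugated array through C4, C7, C9 and C8 in the reactant. It reasoned that C4 would become tetrahedral in the product and that the vinyl group would be cut off. The forecaster concluded that the step should be modestly uphill. The forecaster judged that an uphill step should place the saddle point past the midpoint, and it concluded that the transition state would be late. The forecaster inferred that the forming H6-C4 bond would be slightly shorter than the breaking H6-C6 bond. And the barrier? The forecaster thought that a hydrogen bridging two carbons with partial bonds to each would cost energy. It reasoned that the loss of conjugation would add a little to that cost.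

Now the calculation, and first its convention: energies are given in free energy (low modes after Grimme, 1 atm) at ωB97M-V/def2-TZVP//B3LYP-D3(BJ)/def2-SVP in the gas phase, unless something else is named, and a barrier is counted from the reactant at its lowest located minimum. How do the two ends of the step compare? Between them the calculation gives a 4.1 kcal/mol reaction energy in free energy (low modes after Grimme, 1 atm) between the separate, relaxed molecules of the two sides at ωB97M-V/def2-TZVP//B3LYP-D3(BJ)/def2-SVP in the gas phase. How high is the climb? On the geometries optimised at B3LYP-D3(BJ)/def2-SVP, the saddle point's and those of the minima on both sides, the barrier in free energy (low modes after Grimme, 1 atm) above the reactant at its lowest located minimum in the gas phase comes to 35.4 kcal/mol at B3LYP-D3(BJ)/def2-SVP, 38.3 kcal/mol at M06-2X/6-31G(d), 38.6 kcal/mol at M06-2X/def2-TZVP, 34.3 kcal/mol at PBE0-D3(BJ)/def2-TZVP and 38.4 kcal/mol at ωB97M-V/def2-TZVP. The blind forecast of 36.0 kcal/mol for the barrier in free energy (low modes after Grimme, 1 atm) above the reactant at its lowest located minimum at ωB97M-V/def2-TZVP//B3LYP-D3(BJ)/def2-SVP in the gas phase lies 2.4 kcal/mol under the calculated value.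

Next, the hydrogen in transit. The saddle point has a single imaginary frequency of 1551i cm-1. Take the bond that breaks, with H6-C6 measuring 1.10 Å at the reactant end of the path, and go on to the saddle point, with H6-C6 measuring 1.42 Å at the transition state. The forecast of 1.46 Å for H6-C6 is 0.04 Å longer than the calculated value and counts as a hit.

Turn to the bond that forms, with H6-C4 measuring 1.46 Å. The forecast of 1.38 Å for H6-C4 is 0.08 Å shorter than the calculated value and counts as a hit. H6-C4 at the transition state, 1.46 Å, is longer than H6-C6, 1.42 Å. The other end of the path has H6-C4 measuring 1.10 Å at the product end of the path.

What does the motion itself look like? Of the stretching of the two forming and breaking bonds in the imaginary mode, H6-C4 makes up 51%. The path runs in one stage, and along the path H6-C6 and H6-C4 change together.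

You need one more convention for the electrons: bond orders are Wiberg bond orders in the IAO basis and charges are IAO charges, at B3LYP-D3(BJ)/def2-SVP. At the carbon that gives up the hydrogen you read a charge of -0.39 e on C6 at the reactant end of the path and then a charge of -0.34 e on C6 at the transition state. At the carbon that receives it you read a charge of -0.15 e on C4 at the reactant end of the path and then a charge of -0.22 e on C4 at the transition state.

How far has each bond come? Along the chain of carbons stand a C6-C8 bond order of 1.41 and a C9-C7 bond order of 1.44. Beside them stand a C8-C9 bond order of 1.42 and a C7-C4 bond order of 1.25. Around the hydrogen you find an H6-C6 bond order of 0.47 and an H6-C4 bond order of 0.43. H6-C6 has covered 51% of the way to its product bond order, and H6-C4 has covered 47% of the way to its product bond order. On average the two forming and breaking bonds stand at 49% of their change in bond order. On the position of the saddle point, the blind forecast that the transition state would be late does not hold: the saddle point is central.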